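`CCC[N+:5](=[CH2:7])[B-:6](F)(F)[CH2:4]/[CH:8]=[CH:1]/C`

C1-C7 has to be made and C4-B6 has to be broken in `CCC[N+:5](=[CH2:7])[B-:6](F)(F)[CH2:4]/[CH:8]=[CH:1]/C>>CCC[N:5]([CH2:7][C@H:1](C)[CH:8]=[CH2:4])[B:6](F)F`. As drawn, from left to right, this step is a transfer of the allyl group from boron to the imine carbon within the adduct of an allylborane with an imine, over a ring of six, giving an aminoborane. In the reactant, N5 carries a formal positive charge and bears a propyl group, a double bond to the methylene carbon C7 and a single bond to B6. B6 carries a formal negative charge and bears two fluorines and the methylene carbon C4. From C4 the chain runs to C8, which is joined by a double bond to C1, and C1 bears a methyl group and a hydrogen. In the same step, C1-C8 drops to a single bond, C8-C4 rises to a double bond and N5-C7 drops to a single bond. At the saddle point, C7, N5, B6, C4, C8 and C1 form a ring of six atoms in the chair shape. The product has no formal charges: C1 is a new stereocentre bearing a vinyl group, and B6 now bears only N5 and the two fluorines. On geometries from B3LYP-D3(BJ)/def2-SVP throughout: electronic energies in the gas phase, with barriers from the reactant at its lowest located minimum. This step's barrier reads 5.9 kcal/mol at B3LYP-D3(BJ)/def2-SVP and 8.6 kcal/mol at ωB97M-V/def2-TZVP, a move by +2.7 kcal/mol. In its class 192 steps are computed alike, median move +3.8 kcal/mol; eight of ten are found in the span from +2.8 kcal/mol to +4.7 kcal/mol: this step lies under the lower end of that span. Take the barrier at B3LYP-D3(BJ)/def2-SVP of a next step computed alike and add the median of its class; the barrier at ωB97M-V/def2-TZVP should lie within 1.0 kcal/mol of that: eight of ten or more of the steps counted came within the allowance. Taken as it is, this step's barrier at B3LYP-D3(BJ)/def2-SVP misses the one at ωB97M-V/def2-TZVP by 2.7 kcal/mol; once the median is added the distance is 1.1 kcal/mol (the sum: 9.7 kcal/mol): outside the allowance. This step is one of the 192 steps counted.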